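Look first at what flanks each turning bond. Compound P, `c1cc(Cl)[c:3]([Cl:2])[c:8](-[n:6]2[c:1]3c(c([nH]c(C)[n:4]3)=O)c([n:7]2)SC)[cH:9]1`, carries a dichlorophenyl ring on a pyrazole nitrogen, and compound Q, `c1c2c(nc(N)nc2[cH:16][c:20](-[n:11]2[c:18]3[cH:10]c(c(cc3[n:12][c:15]2-[c:14]2[n:17]ccs2)C)C)[c:21]1[Cl:19])N`, carries a chlorinated quinazoline on a benzimidazole nitrogen, with a thiazole on the neighbouring carbon. In each the step is a rotation about the bond that joins two aromatic rings, through the plane. Both axes run from a nitrogen of a five-membered ring to a carbon of a six-membered ring, and both aryl groups put a chlorine on one flank. The difference lies on the five-membered side, where compound P offers a ring nitrogen and compound Q a substituted carbon. The origin of energies and coordinates is a neural network potential named OrbMol v2. I followed one path through each molecule, and here is how they go.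

Take the first drawing. The ring fused at C1 is a pyrimidinone, with N4 attached directly to C1, and a second chlorine sits beside the one on C3. Next to the axis of compound P, N7 is bare, C1 belongs to a fused ring, C9 bears a hydrogen and C3 bears a chlorine. Going through the plane brings C1 of compound P past C9 and N7 past C3. At the top the twist about N6-C8 of compound P comes to 0°; it is about 65° at the outset and about 65° at the finish. On the edge where C1 of compound P faces C9, the closest contact at the top is N4···H9 at 2.07 Å. On the edge where N7 of compound P faces C3, the closest contact at the top is N7···Cl2 at 2.81 Å. N6-C8 of compound P reads 1.43 Å at the top, against 1.42 Å at the outset and 1.42 Å at the finish.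

Now the second drawing. The ring fused at C18 is a dimethylbenzene, with H10 on the carbon beside C18, and C14 of the thiazole carries the ring sulfur and N17. Next to the axis of compound Q, C18 belongs to a fused ring, C15 bears an aryl ring, C16 bears a hydrogen and C21 bears a chlorine. Going through the plane brings C15 of compound Q past C16 and C18 past C21. The twist of one ring against the other of compound Q is about 75° at the outset, 14° at the top and about 75° at the finish. A turn about C15-C14 of compound Q comes with the motion. At the top, where C15 of compound Q meets C16, C14···H16 is down to 2.15 Å. Where C18 of compound Q passes C21, H10···Cl19 closes to 2.40 Å at the top. The angle C18-N11-C20 of compound Q is 125° at the outset, 131° at the top and 125° at the finish. N11-C20 of compound Q moves from 1.42 Å through 1.44 Å at the top to 1.42 Å.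

The energies come last. Gas-phase electronic energy is meant, counted from the starting minimum. The two turns cost a climb of 9.6 kcal/mol to the saddle point for compound P and a saddle point 30.4 kcal/mol above the start for compound Q. A single starting conformer stands behind each barrier. The end minus the start of compound P comes to 0.2 kcal/mol, and the two count as level. The end minus the start of compound Q comes to 0.0 kcal/mol, and the two count as level. One transition state was located in each molecule, and others may exist. Every figure here comes from the same method. The potential was trained to match ωB97M-V in def2-TZVPD. Now set the two side by side. From compound P to compound Q the barrier goes up by 20.8 kcal/mol. Read that gap with both whole drawings in view. These are different molecules, so a gap in barrier need not come from the axis alone.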